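In `CS[C:6](=[S:8])[O:2][CH2:5][CH2:9]c1ccco1`, C6 carries three groups: the thiocarbonyl sulfur S8, a methylsulfanyl group and the oxygen O2. O2 links C6 to a two-carbon chain, C5 and C9. C5 is a methylene carbon bound to O2 and C9. C9 is a methylene carbon as well, H9 is one of its two hydrogens, and it bears a furan ring through the ring carbon next to the ring oxygen. The furan ring has five atoms, one of them oxygen, and none of its atoms carries a label. The reaction as drawn is `CS[C:6](=[S:8])[O:2][CH2:5][CH2:9]c1ccco1>>CS[C:6]([SH:8])=[O:2].c1coc([CH:9]=[CH2:5])c1`. The step drawn here, read from left to right, is a Chugaev elimination.

One molecule splits into two. The reacting atoms are H9, S8, C6, O2, C5 and C9. S8 is the atom that receives H9: H9-S8 forms, and H9-C9 breaks. The other bond lost is C5-O2, which joins the oxygen to the two-carbon chain. At the saddle point these reacting atoms form a ring of six atoms. C9-C5 rises to a double bond, O2-C6 rises to a double bond, and C6-S8 drops to a single bond. The methylsulfanyl group stays on C6 and the furan ring stays on C9, and neither group has a bond among those that change. In `[CH2:5]=[CH:9]c1ccco1`, a furan with a vinyl group, C9 now bears the ring, one hydrogen and the double bond to C5, and C5 is a methylene end. In `CS[C:6](=[O:2])[SH:8]`, C6 bears the carbonyl oxygen O2, the methylsulfanyl group and S8, and S8 now bears the former H9.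

Both barriers count from the reactant at its lowest located minimum, at B3LYP-D3(BJ)/def2-SVP in the gas phase, with geometries and harmonic frequencies of that level; in this class one molecule passes through the saddle point. Added here is the change in zero-point energy, the energy that a molecule's vibrations keep even at absolute zero. In electronic energy 39.8 kcal/mol, with zero-point energy 34.9 kcal/mol: this reaction's correction comes to -4.9 kcal/mol. Four in five of 109 counted reactions of the class show a correction from -5.2 kcal/mol to -3.6 kcal/mol, median -4.5 kcal/mol. Taking 4.5 kcal/mol off the electronic barrier of each of these reactions gave the one with zero-point energy to within 0.9 kcal/mol in at least four cases in five: the margin to keep. What the median correction gives here, 35.3 kcal/mol, misses the computed 34.9 kcal/mol by 0.4 kcal/mol: inside the margin.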